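What is the barrier for this ring to lose dinitrogen, and is there just one number for it?

Start with the bonds: in `CC(C)(C)O[C:5]1=[C:3](C(F)(F)F)[CH2:4][N:7]=[N:9][CH2:6]1>>CC(C)(C)O[C:5]([C:3](C(F)(F)F)=[CH2:4])=[CH2:6].[N:7]#[N:9]`, C4-N7 and C6-N9 break, and no new bond forms between atoms that were apart. The ring carries the tert-butoxy group on C5 and the trifluoromethyl group on C3. Around the ring the remaining bonds change their drawn order. C3-C5 drops to a single bond, C4-C3 and C5-C6 rise to double bonds, and N9-N7 becomes the triple bond of dinitrogen.

As drawn, from left to right, this step is a retro-Diels-Alder loss of dinitrogen from a 3,6-dihydropyridazine to a diene.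

This leaves questions open. How high does the saddle point between these two ends stand? And when someone quotes that height, which kind of energy is meant, and counted from where?

Unless something else is named, an energy here is an electronic energy at ωB97M-V/def2-TZVP on geometries from B3LYP-D3(BJ)/def2-SVP in the gas phase, and a barrier is counted from the reactant at its lowest located minimum. On that footing the saddle point carries a 12.6 kcal/mol barrier in electronic energy above the reactant at its lowest located minimum at ωB97M-V/def2-TZVP//B3LYP-D3(BJ)/def2-SVP in the gas phase. That is the bare electronic number, and the other kinds of energy each start from it.

Take zero-point energy on board and the step has a 10.8 kcal/mol barrier in electronic energy with zero-point energy above the reactant at its lowest located minimum at ωB97M-V/def2-TZVP//B3LYP-D3(BJ)/def2-SVP in the gas phase. Thermal terms then bring us to a 10.9 kcal/mol barrier in enthalpy above the reactant at its lowest located minimum at ωB97M-V/def2-TZVP//B3LYP-D3(BJ)/def2-SVP in the gas phase. The free energy of activation is the difference in free energy between the transition state and the reactant, the quantity that enters the rate constant of transition-state theory. With every vibration treated as harmonic, the step has an 11.3 kcal/mol barrier in free energy (harmonic, 1 atm) above the reactant at its lowest located minimum at ωB97M-V/def2-TZVP//B3LYP-D3(BJ)/def2-SVP in the gas phase. Change the standard state and that saddle point has an 11.3 kcal/mol barrier in free energy (harmonic, 1 M) above the reactant at its lowest located minimum at ωB97M-V/def2-TZVP//B3LYP-D3(BJ)/def2-SVP in the gas phase. Turn to the treatment of the low modes, and the step has an 11.0 kcal/mol barrier in free energy (low modes after Grimme, 1 atm) above the reactant at its lowest located minimum at ωB97M-V/def2-TZVP//B3LYP-D3(BJ)/def2-SVP in the gas phase. With the standard state changed again, we arrive at an 11.0 kcal/mol barrier in free energy (low modes after Grimme, 1 M) above the reactant at its lowest located minimum at ωB97M-V/def2-TZVP//B3LYP-D3(BJ)/def2-SVP in the gas phase. Seen as a shift, going from electronic energy to free energy (low modes after Grimme, 1 M) at B3LYP-D3(BJ)/def2-SVP in the gas phase lowers the barrier, counted from the reactant at its lowest located minimum, by 1.6 kcal/mol.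

Where does the count begin? Up to here it began at the reactant at its lowest located minimum, and the reactant enters this step as one molecule. The minimum at the reactant end of the path is a starting point of its own, and from there the step has a 12.6 kcal/mol barrier in electronic energy above the minimum at the reactant end of the path at ωB97M-V/def2-TZVP//B3LYP-D3(BJ)/def2-SVP in the gas phase.

What remains is where the step leads, to the diene `C=C(OC(C)(C)C)C(=C)C(F)(F)F` and to `N#N`. The step has a -31.1 kcal/mol reaction energy in electronic energy between the minima at the two ends of the path at B3LYP-D3(BJ)/def2-SVP in the gas phase. It has a -36.5 kcal/mol reaction energy in electronic energy between the minima at the two ends of the path at ωB97M-V/def2-TZVP//B3LYP-D3(BJ)/def2-SVP in the gas phase.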